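Here is the step on the board: `C=C(C)/[CH:5]=[N:6]/[C:3](=C)[O:1]O>>C=C(C)[CH:5]([N:6]=[C:3]=C)[O:1]O`. Which bonds have to be made and broken? C5-O1 has to form and C3-O1 has to break. Steps of two public data sets, computed anew, with the same pattern of forming, breaking and order-changing bonds between the same elements make up its class.

Now read the reactant with me. You have an open chain with no ring in it. Start at C5: what does it carry? It carries one hydrogen, an isopropenyl group and a double bond to N6. N6 bears no hydrogen, and its other neighbour is C3, joined to it by a single bond. C3 is an alkene carbon: a double bond runs from it to a terminal methylene group, and its remaining bond goes to O1. And O1? It is the inner oxygen of a hydroperoxy group, bonded to C3 and to a second oxygen that bears the hydrogen.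

Which atoms take part in the change? You need four: O1, C3, N6 and C5. Notice that O1 and C5 are no neighbours in the reactant; the path between them runs through C3 and N6. At the saddle point the reacting atoms form a ring of four atoms. The oxygen-oxygen bond, the methylene group on C3 and the isopropenyl group on C5 stay as drawn.

What happens along the chain between them? C5-N6 drops to a single bond, and C3-N6 rises to a double bond. What is new in the product? C5 now bears the hydroperoxy group through O1, beside its hydrogen, its isopropenyl group and N6. C3 has lost its oxygen and bears two double bonds, one to N6 and one to the methylene carbon, which makes the product a ketenimine.

Gas phase, electronic energies, barriers from the minimum at the reactant end of the path; the geometries come from B3LYP-D3(BJ)/def2-SVP. 60.4 kcal/mol at M06-2X/def2-TZVP, 56.0 kcal/mol at ωB97M-V/def2-TZVP: this step's barrier moves by -4.4 kcal/mol between the two. Of its class 72 steps are computed alike: for them that move has a median of -3.7 kcal/mol, and eight of ten lie between -4.5 kcal/mol and -2.5 kcal/mol: this step lies inside that span. A next step of this class computed alike: its barrier at M06-2X/def2-TZVP plus the class's median, give or take 1.2 kcal/mol, is what to expect at ωB97M-V/def2-TZVP: it held in eight of ten or more of these steps. For this step too the sum came within the allowance: 56.7 kcal/mol, 0.7 kcal/mol from its barrier at ωB97M-V/def2-TZVP; with nothing added the two barriers lie 4.4 kcal/mol apart; this step is itself among the 72 steps counted.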